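Which bonds have to be made and broken in this step, and how far does its barrier depend on the kind of calculation used?

Let us read them off the labelled reaction: `CC[C@H:1]([C:8](C)=[O:4])[Si:3](C)(C)C>>CC/[CH:1]=[C:8](\C)[O:4][Si:3](C)(C)C`. As drawn, from left to right, this step is a 1,3-shift of a silyl group from carbon to oxygen.

The bond to be made is Si3-O4, and the bond to be broken is Si3-C1. Besides these two, the drawn structures change the order of C1-C8 and of C8-O4.

Start with the reactant. It is a ketone on a five-carbon chain. C8 is the carbonyl carbon, double-bonded to O4, and it also carries a methyl group and C1. C1 is the carbon next to the carbonyl, and it is a stereocentre as drawn. Its four substituents are a hydrogen, an ethyl group, C8 and the silicon atom Si3. Si3 carries three methyl groups besides C1, which makes it a trimethylsilyl group. In the reactant, O4 is bonded to C8 alone. The silicon atom therefore stands on one end of the stretch C1, C8, O4, and the oxygen forms the other end.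

The product is a silyl enol ether, an isomer of the reactant, and both molecules are neutral as drawn. Its new link is Si3-O4, which leaves O4 between Si3 and C8. C1-C8 rises to a double bond, and C8-O4 drops to a single bond. C1 now bears the hydrogen and the ethyl group, and it is no longer a stereocentre. C8 bears the methyl group and O4. As drawn, the ethyl group and that methyl group stand on the same side of the new double bond.

Electronic energies in the gas phase, barriers from the reactant at its lowest located minimum; both levels on geometries from B3LYP-D3(BJ)/def2-SVP. This step's barrier is 32.9 kcal/mol at B3LYP-D3(BJ)/def2-SVP and 29.6 kcal/mol at ωB97M-V/def2-TZVP: it moves by -3.3 kcal/mol. In its class, 118 steps computed alike, the same change comes to -3.5 kcal/mol in the median and to between -4.1 kcal/mol and -2.7 kcal/mol in eight of ten: this step lies inside that span. Add the class's median to a barrier at B3LYP-D3(BJ)/def2-SVP: in eight of ten or more of these steps the sum lay within 0.8 kcal/mol of the barrier at ωB97M-V/def2-TZVP; on a next step of the class allow for as much. This step's own sum, 29.4 kcal/mol, misses its barrier at ωB97M-V/def2-TZVP by 0.2 kcal/mol: within the allowance; taken as it is, the barrier at B3LYP-D3(BJ)/def2-SVP misses that at ωB97M-V/def2-TZVP by 3.3 kcal/mol; this step is one of the 118 steps counted.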